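Work through this step with me: which labelled bonds have to be made and broken in `C/[N:4]=[CH:2]/C.C[CH2:5][CH3:3]>>C[CH:5]=[CH2:3].C[NH:4][CH2:2]C`? The steps classed with this one are steps that start from two molecules, taken from a public data set and computed anew; they share one pattern of bonds with it: a carbon-hydrogen bond forms, a hydrogen-nitrogen bond forms, two carbon-hydrogen bonds break, a carbon-carbon single bond becomes a double bond and a carbon-nitrogen double bond becomes a single bond. Of a structure only the changing bonds, and which of them have an atom in common, decide on membership; 9 non-hydrogen atoms is the largest member's size.

You have two molecules to start from. The one with the nitrogen is an imine: C2 and N4 are joined by a double bond, C2 bears a methyl group and a hydrogen, and N4 bears a methyl group. The other is propane. C5 is its central carbon, bearing a methyl group, H5 and one further hydrogen; C3 is a terminal carbon, bearing H3 and two further hydrogens. Which bonds go? C5-H5 breaks and C3-H3 breaks, so the two hydrogens come from neighbouring carbons. Where do they end up? H5-C2 forms at the imine carbon and H3-N4 forms at the nitrogen. C5-C3 rises to a double bond, and C2-N4 drops to a single bond. At the saddle point the reacting atoms form a ring of six atoms: C5, H5, C2, N4, H3 and C3. What do you have that is new? You have propene, with C5 and C3 as its double-bonded carbons, and an amine in which C2 now bears two hydrogens and N4 bears the former H3.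

Geometries from B3LYP-D3(BJ)/def2-SVP; on them electronic energies in the gas phase, barriers from the separated molecules. At M06-2X/def2-TZVP this step's barrier is 52.2 kcal/mol, at ωB97M-V/def2-TZVP 53.6 kcal/mol: a move by +1.4 kcal/mol. For that change the class's median is +1.1 kcal/mol over 54 steps computed alike; eight of ten lie between +0.3 kcal/mol and +1.8 kcal/mol; this step lies inside that span. A next step of this class computed alike: its barrier at M06-2X/def2-TZVP plus the class's median, give or take 0.8 kcal/mol, is what to expect at ωB97M-V/def2-TZVP: it held in eight of ten or more of these steps. Taken as it is, this step's barrier at M06-2X/def2-TZVP misses the one at ωB97M-V/def2-TZVP by 1.4 kcal/mol; with the median added the sum reads 53.3 kcal/mol and misses by 0.3 kcal/mol: within the allowance. This step is one of the 54 steps counted.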